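In `CC(=O)[N-:7][N+:3](C)=[CH2:2].C=CC[CH:4]=[CH2:1]>>C=CC[C@H:4]1[CH2:2][N:3](C)[N:7](C(C)=O)[CH2:1]1`, the left-hand molecule has an acetyl group on N7, which bears the formal negative charge, and a methyl group on N3, which bears the formal positive charge and is double-bonded to the methylene end C2. The alkene has a plain methylene end at C1 and an allyl chain on C4, and the second double bond of that chain stays untouched. Two bonds form, C2-C4 and N7-C1. C2-N3 drops to a single bond, and C4-C1 drops to a single bond. The drawn product carries a saturated five-membered ring with the allyl chain hanging from it.

As drawn, from left to right, this step is a 1,3-dipolar cycloaddition of an azomethine imine to an alkene.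

From the structures one would expect the acetyl group on N7 to spread out the negative charge and steady the dipole, which should push the barrier up and shrink the energy released. The forecaster reasoned that the alkene had only an allyl group and so nothing to help lower the barrier. Trading a carbon-carbon pi bond and the dipole's pi system for two sigma bonds in a saturated ring should release a great deal of energy, and the lost acetyl stabilisation of the dipole should temper that.

To put numbers on all this, what follows is electronic energy at ωB97M-V/def2-TZVP on geometries from B3LYP-D3(BJ)/def2-SVP in the gas phase wherever nothing else is named, with each barrier counted from the separated molecules. The calculation finds a barrier in electronic energy above the separated molecules at ωB97M-V/def2-TZVP//B3LYP-D3(BJ)/def2-SVP in the gas phase that comes to 13.7 kcal/mol. On the height of that climb, the blind forecast of 20.0 kcal/mol for the barrier in electronic energy above the separated molecules at ωB97M-V/def2-TZVP//B3LYP-D3(BJ)/def2-SVP in the gas phase lies 6.3 kcal/mol over the calculated value.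

The account now moves through the other kinds of energy. Next comes a barrier in electronic energy with zero-point energy above the separated molecules at ωB97M-V/def2-TZVP//B3LYP-D3(BJ)/def2-SVP in the gas phase that comes to 15.0 kcal/mol. The enthalpy count gives a barrier in enthalpy above the separated molecules at ωB97M-V/def2-TZVP//B3LYP-D3(BJ)/def2-SVP in the gas phase that comes to 14.5 kcal/mol.

The free energy of activation is the free-energy difference between the saddle point and the starting point, the quantity that goes into a rate. Here the step shows a barrier in free energy (harmonic, 1 atm) above the separated molecules at ωB97M-V/def2-TZVP//B3LYP-D3(BJ)/def2-SVP in the gas phase that comes to 27.4 kcal/mol. A different handling of the low modes brings a barrier in free energy (low modes after Grimme, 1 atm) above the separated molecules at ωB97M-V/def2-TZVP//B3LYP-D3(BJ)/def2-SVP in the gas phase that comes to 28.0 kcal/mol. A change of standard state leads to a barrier in free energy (harmonic, 1 M) above the separated molecules at ωB97M-V/def2-TZVP//B3LYP-D3(BJ)/def2-SVP in the gas phase that comes to 25.5 kcal/mol, and with the other handling of the low modes to a barrier in free energy (low modes after Grimme, 1 M) above the separated molecules at ωB97M-V/def2-TZVP//B3LYP-D3(BJ)/def2-SVP in the gas phase that comes to 26.1 kcal/mol.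

The other place to start the count is the complex that the two molecules form. From there the step has a barrier in electronic energy above the complex of the two partners at ωB97M-V/def2-TZVP//B3LYP-D3(BJ)/def2-SVP in the gas phase that comes to 14.9 kcal/mol. Its free-energy counterpart is a barrier in free energy (harmonic, 1 atm) above the complex of the two partners at ωB97M-V/def2-TZVP//B3LYP-D3(BJ)/def2-SVP in the gas phase that comes to 18.0 kcal/mol.

As for the gap between the two zeros, counted from the complex of the two partners the barrier in electronic energy at B3LYP-D3(BJ)/def2-SVP in the gas phase is 3.8 kcal/mol higher than counted from the separated molecules. One caution: in a basis of this size each partner borrows the other's basis functions once the two are close, which lowers the complex and the transition state by a few kcal/mol against the separated molecules (basis-set superposition).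

Now for where the step leads. The path shows a -38.9 kcal/mol reaction energy in electronic energy between the minima at the two ends of the path at B3LYP-D3(BJ)/def2-SVP in the gas phase. The step ends with a -42.8 kcal/mol reaction energy in electronic energy between the minima at the two ends of the path at ωB97M-V/def2-TZVP//B3LYP-D3(BJ)/def2-SVP in the gas phase. The two sides show a -49.8 kcal/mol reaction energy in electronic energy between the separate, relaxed molecules of the two sides at ωB97M-V/def2-TZVP//B3LYP-D3(BJ)/def2-SVP in the gas phase. The blind forecast of -33.0 kcal/mol for the reaction energy in electronic energy between the separate, relaxed molecules of the two sides at ωB97M-V/def2-TZVP//B3LYP-D3(BJ)/def2-SVP in the gas phase lies 16.8 kcal/mol over the calculated value.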